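`CC[N:6]=[N+:4]=[N-:2].c1ccc(C[C:7]#[CH:8])nc1`

The bonds we have to make are N6-C8 and N2-C7, and we read them off the board: `CC[N:6]=[N+:4]=[N-:2].c1ccc(C[C:7]#[CH:8])nc1>>CC[n:6]1[n:4][n:2][c:7](Cc2ccccn2)[cH:8]1`. N6 is the azide nitrogen that carries the ethyl group, and N2 is the terminal nitrogen at the other end of the azide. C8 is the alkyne carbon that carries hydrogen, and C7 is the alkyne carbon attached to the methylene group and, through it, to the pyridine ring. As drawn, no bond breaks: N4-N2 and C8-C7 are both still there in the product, as bonds of the new ring. N6 and N2 each bond to an alkyne carbon, so a ring closes over N6, N4, N2, C7 and C8, five atoms in all. The step drawn here, read from left to right, is a 1,3-dipolar cycloaddition of an azide to an alkyne.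

The calculation optimises the saddle point and the minima on both sides at B3LYP-D3(BJ)/def2-SVP, and each of the other levels is a single point on those structures. So we have some questions for the board. How high is the barrier at each level? How large is the reaction energy? And how far apart do the levels put the barrier?

Before any energy, a word on the convention: what follows is electronic energy at B3LYP-D3(BJ)/def2-SVP in the gas phase wherever nothing else is named, with each barrier counted from the separated molecules. We start where the structures were found, and there the saddle point comes with a 14.6 kcal/mol barrier at B3LYP-D3(BJ)/def2-SVP in the gas phase, in electronic energy, above the separated molecules. Our first single point brings a 19.2 kcal/mol barrier at B3LYP/6-31G(d)//B3LYP-D3(BJ)/def2-SVP in the gas phase, in electronic energy, above the separated molecules. Keeping that basis set and taking another functional, we write down an 18.4 kcal/mol barrier at M06-2X/6-31G(d)//B3LYP-D3(BJ)/def2-SVP in the gas phase, in electronic energy, above the separated molecules. The last single point, with a new functional and a new basis set, gives a 20.1 kcal/mol barrier at ωB97X-D/6-311+G(d,p)//B3LYP-D3(BJ)/def2-SVP in the gas phase, in electronic energy, above the separated molecules.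

Now the reaction energies, in the same order, on a fresh part of the board. From the level of the optimisation we take a reaction energy of -76.1 kcal/mol at B3LYP-D3(BJ)/def2-SVP in the gas phase, in electronic energy, between the separate, relaxed molecules of the two sides. Our first single point brings a reaction energy of -71.5 kcal/mol at B3LYP/6-31G(d)//B3LYP-D3(BJ)/def2-SVP in the gas phase, in electronic energy, between the separate, relaxed molecules of the two sides. Next on the board we write a reaction energy of -80.6 kcal/mol at M06-2X/6-31G(d)//B3LYP-D3(BJ)/def2-SVP in the gas phase, in electronic energy, between the separate, relaxed molecules of the two sides. The last entry in this column is a reaction energy of -77.0 kcal/mol at ωB97X-D/6-311+G(d,p)//B3LYP-D3(BJ)/def2-SVP in the gas phase, in electronic energy, between the separate, relaxed molecules of the two sides.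

Let us go back to the barriers and set each one beside the value at the level of the optimisation, taking the single points in the order we used before. From B3LYP-D3(BJ)/def2-SVP to B3LYP/6-31G(d)//B3LYP-D3(BJ)/def2-SVP the barrier, counted from the separated molecules, rises by 4.6 kcal/mol; both barriers are in electronic energy in the gas phase. Next, from B3LYP-D3(BJ)/def2-SVP to M06-2X/6-31G(d)//B3LYP-D3(BJ)/def2-SVP the barrier, counted from the separated molecules, rises by 3.8 kcal/mol; both barriers are in electronic energy in the gas phase. And for our last single point, from B3LYP-D3(BJ)/def2-SVP to ωB97X-D/6-311+G(d,p)//B3LYP-D3(BJ)/def2-SVP the barrier, counted from the separated molecules, rises by 5.5 kcal/mol; both barriers are in electronic energy in the gas phase.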